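I start with the two molecules as drawn. The diene `C[C:4]1=[CH:8]C[CH:1]=[CH:5]1` is a five-membered carbon ring. Its two double bonds are C1-C5 and C4-C8. C4 bears a methyl group. C1 and C8 are the ends of the diene, and both are joined to the ring's one methylene carbon. The partner is the aldehyde `FC(F)(F)[CH:6]=[O:3]`. Its carbonyl carbon C6 bears a trifluoromethyl group and a hydrogen, and it is double-bonded to O3.

Now the product, `C[C:4]1=[CH:5][C@H:1]2C[C@@H:8]1[O:3][C@H:6]2C(F)(F)F`. I compare it bond by bond. C1-C6 forms. C8-O3 forms. C5-C4 rises to a double bond. C1-C5 drops to a single bond. C4-C8 drops to a single bond. C6-O3 drops to a single bond. So two bonds form, and the methylene carbon ends up as a bridge between C1 and C8. The oxygen lands on the diene end next to the methyl-bearing carbon.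

At the saddle point the reacting atoms form a ring of six atoms, and the approach is endo. The saddle point and the minima on both sides were optimised at B3LYP-D3(BJ)/def2-SVP. The other levels are single points on those structures.

What is open? How high is the barrier at the geometry's own level? What does each of the other levels give for it? How far does each of them stand from the first?

I fix the convention before any energy: energies are given in electronic energy at B3LYP-D3(BJ)/def2-SVP in the gas phase, unless something else is named, and a barrier is counted from the separated molecules.

On to the barriers, level by level: the barrier in electronic energy above the separated molecules in the gas phase, always with the saddle point and the minima on both sides as optimised at B3LYP-D3(BJ)/def2-SVP, comes to 5.5 kcal/mol at B3LYP-D3(BJ)/def2-SVP, 6.3 kcal/mol at M06-2X/6-31G(d) and 10.2 kcal/mol at ωB97X-D/6-311+G(d,p).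

The reaction energies get the same treatment. At the geometry's own level the calculation finds a reaction energy in electronic energy between the separate, relaxed molecules of the two sides at B3LYP-D3(BJ)/def2-SVP in the gas phase that comes to -19.9 kcal/mol. The next level yields a reaction energy in electronic energy between the separate, relaxed molecules of the two sides at M06-2X/6-31G(d)//B3LYP-D3(BJ)/def2-SVP in the gas phase that comes to -26.9 kcal/mol. The third comes out with a reaction energy in electronic energy between the separate, relaxed molecules of the two sides at ωB97X-D/6-311+G(d,p)//B3LYP-D3(BJ)/def2-SVP in the gas phase that comes to -19.7 kcal/mol.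

Now the shifts of the barrier, in the same order. For one, set against B3LYP-D3(BJ)/def2-SVP, M06-2X/6-31G(d)//B3LYP-D3(BJ)/def2-SVP moves the barrier, counted from the separated molecules, by 0.8 kcal/mol, which counts as about the same, both in electronic energy in the gas phase. For the other, set against B3LYP-D3(BJ)/def2-SVP, ωB97X-D/6-311+G(d,p)//B3LYP-D3(BJ)/def2-SVP raises the barrier, counted from the separated molecules, by 4.7 kcal/mol, both in electronic energy in the gas phase.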